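Both reactions open the same kind of ring: a cyclobutene, four carbons with one double bond, goes to an open chain with two double bonds. One molecule goes in and one comes out. With the atoms labelled, the first reaction is `COc1ccc([C:8]2=[CH:4][CH2:2][CH2:9]2)cc1>>COc1ccc([C:8]([CH:4]=[CH2:2])=[CH2:9])cc1` and the second is `O=C(C(F)(F)F)[C:8]1=[CH:4][CH2:2][CH2:9]1>>O=C(C(F)(F)F)[C:8]([CH:4]=[CH2:2])=[CH2:9]`. The same bonds change in each. C2-C9 breaks. C2-C4 rises to a double bond, C8-C9 rises to a double bond, and C4-C8 drops to a single bond. In each product C8 still carries the group, now with C9 as a methylene end and C4 joined on to C2 as a vinyl arm.

What I swap is the group on C8: 4-methoxyphenyl in one member, trifluoroacetyl in the other. C8 is itself a reacting atom, one end of the double bond of the ring. C9, one end of the breaking C2-C9 bond, is joined directly to C8. The swap therefore sits right on the reacting skeleton, and that leaves some plain questions. How high is the barrier in each member, and what does the swap do to it? Has the breaking bond come equally far in both? What charge sits on C9? Where does each reaction end?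

Energies come first, and what follows is electronic energy at ωB97M-V/def2-TZVP on geometries from B3LYP-D3(BJ)/def2-SVP in the gas phase wherever nothing else is named, with each barrier counted from the reactant at its lowest located minimum. The first reaction has a barrier of 37.1 kcal/mol in electronic energy above the reactant at its lowest located minimum at ωB97M-V/def2-TZVP//B3LYP-D3(BJ)/def2-SVP in the gas phase for the 4-methoxyphenyl member. The second shows a barrier of 36.1 kcal/mol in electronic energy above the reactant at its lowest located minimum at ωB97M-V/def2-TZVP//B3LYP-D3(BJ)/def2-SVP in the gas phase for the trifluoroacetyl member. Setting the two side by side, the barrier in electronic energy above the reactant at its lowest located minimum at ωB97M-V/def2-TZVP//B3LYP-D3(BJ)/def2-SVP in the gas phase of the 4-methoxyphenyl member lies 1.1 kcal/mol above that of the trifluoroacetyl member.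

Now I look at each transition state, beginning with the bond that has to break. How far has C2-C9 come in each member, and what is happening at C2? Bond orders are Wiberg bond orders in the IAO basis and charges are IAO charges, at B3LYP-D3(BJ)/def2-SVP. In the calculation, the two members are about the same in the share of its change in bond order that C2-C9 has made and the charge on C2, all at the transition state.

Next comes the other end of that bond, C9, the atom joined to C8. The charge on C9 at the transition state of the trifluoroacetyl member, -0.21 e, is more positive than that at the transition state of the 4-methoxyphenyl member, -0.27 e.

Where does each saddle point sit on the way from ring to chain? Here the transition state is central in both members.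

Then I turn to the products, with each open chain set against its ring. The reaction energy in electronic energy between the separate, relaxed molecules of the two sides at ωB97M-V/def2-TZVP//B3LYP-D3(BJ)/def2-SVP in the gas phase for the 4-methoxyphenyl member, -4.8 kcal/mol, is lower than that for the trifluoroacetyl member, -2.6 kcal/mol.

Finally, on the barriers again, the barrier in electronic energy above the reactant at its lowest located minimum at B3LYP-D3(BJ)/def2-SVP in the gas phase for the 4-methoxyphenyl member, 35.6 kcal/mol, is higher than that for the trifluoroacetyl member, 34.1 kcal/mol.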